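The part that moves is the bond from a carbonyl carbon to an amide nitrogen, and these notes follow it in a pair of structures. First comes `Nc1nc(c2nc([CH2:3][N:6]([c:7]3ccc(c[cH:4]3)C(O)=O)[C:5]([C:1](F)(F)F)=[O:2])cnc2n1)O`, molecule A, with its axis at C5-N6. Second comes `c1(c(Cl)c([nH:9][c:13]1[C:11]([N:15]([c:8]1[n:10]c2ccc(cc2s1)C(O)=O)[CH2:12]C)=[O:14])C)Cl`, molecule B, with its axis at C11-N15. In each the step is a turn around the bond from carbon to nitrogen of an N-aryl amide.

What is alike at the axis: each nitrogen holds the carbonyl carbon, a methylene carbon (C3 in A, C12 in B) and an aromatic ring carbon (C7 in A, C8 in B). What differs: in A, C5 bears a trifluoromethyl group through C1, C7 belongs to a benzene ring with a carboxylic acid group opposite it, and C3 leads to a fused pair of rings carrying amino and hydroxyl groups. In B, C11 bears a pyrrole ring through C13, with N9 carrying a hydrogen and chlorines and a methyl group around the ring. C8 sits in a benzothiazole between sulfur and N10, and C12 ends in a methyl group.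

OrbMol v2 (a neural network potential) yielded the energies and geometries. Start with A, and keep an eye on which nitrogen group sits beside the carbonyl oxygen. C3 and C7 of molecule A trade places: C3 is on the side of O2 in the form it leaves, C7 in the form it reaches. In the form it leaves the torsion angle O2-C5-N6-C3 of molecule A is about 0°, at the transition state 84°, in the form it reaches about -175°. The dihedral angle O2-C5-N6-C7 of molecule A reads -81° at the transition state, against about -170° in the form it leaves and about 0° in the form it reaches. At the saddle point both groups on N6 of molecule A lean toward O2, one on each face of the carbonyl plane. Now the bonds and the nitrogen. C5-N6 of molecule A goes from 1.36 Å in the form it leaves to 1.42 Å at the transition state and to 1.36 Å in the form it reaches. The sum of the three bond angles at N6 of molecule A reads about 360° in the transition structure, against 359° in the form it leaves and 360° in the form it reaches. In the form it leaves C5-O2 of molecule A is 1.21 Å, at the transition state 1.19 Å, in the form it reaches 1.21 Å. C5-C1 of molecule A stays at 1.55 Å throughout. The group joined through N6-C7 of molecule A turns as well, and the tilt about N6-C7, counted from flat, of molecule A reads about 15° in the transition state, against about 80° in the form it leaves and about 45° in the form it reaches.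

Same walk through B. C12 and C8 of molecule B trade places: C12 is on the side of O14 in the form it leaves, C8 in the form it reaches. The torsion O14-C11-N15-C12 of molecule B is about 20° in the form it leaves, 87° at the transition state and about 155° in the form it reaches. The torsion O14-C11-N15-C8 of molecule B reads -83° at the saddle, against about -145° in the form it leaves and about -15° in the form it reaches. C11-N15 of molecule B reads 1.43 Å at the saddle point, against 1.39 Å in the form it leaves and 1.38 Å in the form it reaches. In the form it leaves the total of the bond angles around N15 of molecule B is 358°, at the saddle point about 360°, in the form it reaches 359°. C11-O14 of molecule B goes from 1.22 Å in the form it leaves to 1.21 Å at the saddle point and to 1.22 Å in the form it reaches. A turn about C11-C13 of molecule B comes with the motion. In the form it leaves the tilt about C11-C13, counted from flat, of molecule B is about 20°, at the saddle point about 0°, in the form it reaches about 30°. The twist about N15-C8 (zero when flat) of molecule B moves from about 25° through about 5° at the saddle point to about 15°.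

Time for the energies. The zero is the first minimum, with gas-phase electronic energy. The climb comes to a barrier of 14.8 kcal/mol for molecule A and to a barrier of 6.7 kcal/mol for molecule B. Each barrier comes from one starting conformer only. The step of molecule A ends 2.3 kcal/mol above its start, giving 12.5 kcal/mol for the reverse step of molecule A. End minus start of molecule B comes to 0.0 kcal/mol, and the two count as level. The barrier of molecule A is 8.1 kcal/mol higher than that of molecule B. Back at the drawings, C1 bears fluorines where C13 sits in a pyrrole ring, and C7 sits in a benzene ring where C8 sits in a benzothiazole. These are different molecules, so a gap in barrier need not come from the axis alone. A note for my own use: all of these numbers belong to the paths walked above. A single saddle point was found for each molecule, and more may exist. One last line to remember about the energies themselves. The potential was built to copy ωB97M-V in def2-TZVPD.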